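`C[C@@H]1CCC/C(=C\c2cc[c:4]([Br:3])cc2)C1=O.[Cu:2]<-1([N:1]2C(CCC2)=O)<-[n]2c(-c3cccc[n]13)cccc2`

Nitrogen atoms sit next to Cu2, N1 among them, in this step: `C[C@@H]1CCC/C(=C\c2cc[c:4]([Br:3])cc2)C1=O.[Cu:2]<-1([N:1]2C(CCC2)=O)<-[n]2c(-c3cccc[n]13)cccc2>>[Cu:2]<-1([Br:3])([c:4]2ccc(cc2)/C=C2/C(=O)[C@H](C)CCC2)([N:1]2C(=O)CCC2)<-[n]2ccccc2-c2[n]1cccc2`. The neural network potential OrbMol v2 gave both energies and geometries. The ligands of Cu2 at the start include bipyridine and a deprotonated pyrrolidinone. N1 belongs to the lactam ring, and its neighbouring carbonyl carbon carries the exocyclic oxygen, while the pair of linked pyridine rings forms a chelate ring with Cu2. The other partner carries Br3 on C4 of a benzene ring. A carbon-carbon double bond links that benzene ring to a cyclohexanone ring, which bears a methyl group on the carbon next to its carbonyl. The two drawn molecules lie together as a single complex at the start, and at the start the aryl halide lies beside the complex and is not bound to Cu2, so the barrier holds its whole approach. In the drawing Cu2-C4 and Cu2-Br3 form, and C4-Br3 breaks. The step is the cleavage of an aryl-halogen bond at a neutral copper complex, an oxidative addition. Which spin state does the complex take along the path? The complex was taken as a singlet throughout. How far does C4-Br3 stretch before the product forms? At the outset C4-Br3 is 1.90 Å, at the top 2.25 Å, at the finish 3.16 Å. At what distances do the atoms stand from Cu2? Cu2-C4 is 2.02 Å at the top and 1.89 Å at the finish, and Cu2-Br3 is 2.37 Å at the top and 2.36 Å at the finish. Cu2-N1 moves from 1.97 Å at the top to 1.89 Å at the finish. What angles do the groups make around Cu2, which at the finish carries C4, Br3, N1 and both pyridine nitrogens? The angle C4-Cu2-Br3 is 61° at the top and 95° at the finish, and the angle N1-Cu2-C4 goes from 99° at the top to 81° at the finish. What does the passage cost? OrbMol v2 imitates ωB97M-V/def2-TZVPD; a small network taught at this level on similar steps corrected the electronic energies. The electronic energies hold no zero-point energy. Barriers count from the starting minimum, as gas-phase electronic energy, unless noted. Passage over the top takes a 33.3 kcal/mol barrier in electronic energy. The start is one located arrangement of the partners, in one conformer, which need not be the lowest. The step ends 24.9 kcal/mol above its start in electronic energy. The path also carries 8.4 kcal/mol in electronic energy for the reverse step. The thermal terms stem from the potential without the correction. The profile holds a barrier that comes to 32.1 kcal/mol in free energy (298 K, one atmosphere, low modes treated after Grimme), and in free energy at 298 K the end lies at 22.9 kcal/mol against the start.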